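The forecaster saw the two drawn structures, the list of changing bonds, the level and the medium, and none of the numbers of the calculation. The reactant `CC[C@:5]1(C)[CH-:9][N:4]1C(C)=[NH2+]` holds a ring of three atoms, C5, C9 and N4. C5 bears an ethyl and a methyl group, C9 is drawn with a negative formal charge, and N4 is bonded to a carbon that bears a methyl group and a positively charged nitrogen. In the product `CC/[C:5](C)=[CH:9]/[N:4]=C(\C)N` the ring is gone and no formal charge is drawn. Between the two pictures C5-N4 breaks, C5-C9 rises to a double bond, the bond from N4 to the carbon outside the ring also becomes double, and that carbon's bond to the other nitrogen drops to a single bond.

The forecaster reasoned that the lone pair on C9 would feed the new double bond as C5-N4 gives way. It reasoned that N4 would keep the bonding pair and hand it to the cationic unit beside it. The opening of the small ring was expected to help as well, and the charged group on N4 was expected to act as a sink for electrons. From these three features the forecaster concluded that the barrier should be small. The forecaster argued that a charged, ring-bound reactant and a neutral conjugated product should make the step release much energy. A transition state close to the reactant in shape was therefore expected, with C5-N4 stretched only moderately and the new double bond just beginning.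

For the geometry at the saddle point the calculation gives C5-N4 measuring 1.74 Å at the transition state. A word on the electronic measures: the charges are IAO charges and the bond orders are of Wiberg's kind, in the IAO basis, at B3LYP-D3(BJ)/def2-SVP on the data set's geometries. The calculation gives a bond order of 0.55 for C5-N4 at the transition state and a bond order of 1.20 for C5-C9. On the breaking bond: C5-N4 stands at 39% of its change in bond order. The two atoms of that bond carry a charge of 0.20 e on C5 and a charge of -0.18 e on N4.

The next question is how high the saddle point stands, and for that a convention is needed: what follows is electronic energy at B3LYP-D3/TZVP in the gas phase wherever nothing else is named, with each barrier counted from the reactant as the data set optimised it on its own. The RGD1 data set gives the energies, at B3LYP-D3/TZVP; ours, on the set's geometries, are the bond orders and charges, at B3LYP-D3(BJ)/def2-SVP; the set assigned the saddle point to this reaction with a trained classifier, and it reports no path followed from it at a DFT level. The calculation gives a barrier of 11.0 kcal/mol in electronic energy at B3LYP-D3/TZVP in the gas phase (above the reactant as the data set optimised it on its own). For the step as a whole it gives a -64.5 kcal/mol reaction energy in electronic energy at B3LYP-D3/TZVP in the gas phase (between the molecules of the two sides, each as the data set optimised it on its own). The way back has a reverse barrier of 75.5 kcal/mol in electronic energy at B3LYP-D3/TZVP in the gas phase (above the product as the data set optimised it on its own).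

The verdicts go item by item. On the height of the barrier: the blind forecast of 8.0 kcal/mol for the barrier in electronic energy at B3LYP-D3/TZVP in the gas phase (above the reactant as the data set optimised it on its own) came out 3.0 kcal/mol too low. On the length of the breaking bond: the blind forecast of 1.90 Å for C5-N4 at the transition state came out 0.16 Å too long. On the position of the saddle point: the blind forecast that the transition state would be early holds: the saddle point is early.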